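How high is the barrier of `Cl[C:6]1=[CH:1]C[CH:2]=[CH:9]1.CCC(=O)/[CH:3]=[CH:5]\C>>CCC(=O)[C@@H:3]1[C@H:1]2C[C@H:2]([CH:9]=[C:6]2Cl)[C@@H:5]1C`, and how much does that number depend on the level of theory?

Two bonds have to be made, C1-C3 and C2-C5. In the same step C3-C5 drops to a single bond, C1-C6 drops to a single bond, C9-C2 drops to a single bond, and C6-C9 rises to a double bond. The chlorine stays on C6, the propanoyl group stays on C3 and the methyl group stays on C5, while the methylene carbon of the ring ends up as a one-carbon bridge between C1 and C2. As drawn, from left to right, this step is a Diels-Alder reaction.

The saddle point and the minima on both sides were optimised at B3LYP-D3(BJ)/def2-SVP in the gas phase. At the saddle point the reacting atoms form a ring of six atoms, and its shape is endo, with the propanoyl group as the reference, and s-cis at the carbonyl group on C3. Every other level in this answer is a single point on those geometries. What number does each level put on this one saddle point? What reaction energy does each level give? And how far does each barrier stand from the figure at the geometry's own level?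

Energies are given in electronic energy at B3LYP-D3(BJ)/def2-SVP in the gas phase and a barrier is counted from the separated molecules, unless something else is named. The starting figure is a 9.0 kcal/mol barrier at B3LYP-D3(BJ)/def2-SVP in the gas phase, in electronic energy, above the separated molecules. Next comes a 22.1 kcal/mol barrier at B3LYP/6-31G(d)//B3LYP-D3(BJ)/def2-SVP in the gas phase, in electronic energy, above the separated molecules. The calculation then has a 21.8 kcal/mol barrier at B3LYP/def2-SVP//B3LYP-D3(BJ)/def2-SVP in the gas phase, in electronic energy, above the separated molecules. The following entry is a 12.4 kcal/mol barrier at M06-2X/6-311+G(d,p)//B3LYP-D3(BJ)/def2-SVP in the gas phase, in electronic energy, above the separated molecules. After that stands a 14.9 kcal/mol barrier at M06-2X/def2-TZVP//B3LYP-D3(BJ)/def2-SVP in the gas phase, in electronic energy, above the separated molecules. The final level yields a 14.9 kcal/mol barrier at ωB97M-V/def2-TZVP//B3LYP-D3(BJ)/def2-SVP in the gas phase, in electronic energy, above the separated molecules.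

Now the reaction energies, taken in the same sequence. The starting figure here is a -24.8 kcal/mol reaction energy at B3LYP-D3(BJ)/def2-SVP in the gas phase, in electronic energy, between the separate, relaxed molecules of the two sides. Next comes a -13.1 kcal/mol reaction energy at B3LYP/6-31G(d)//B3LYP-D3(BJ)/def2-SVP in the gas phase, in electronic energy, between the separate, relaxed molecules of the two sides. The calculation then has a -13.3 kcal/mol reaction energy at B3LYP/def2-SVP//B3LYP-D3(BJ)/def2-SVP in the gas phase, in electronic energy, between the separate, relaxed molecules of the two sides. The following entry is a -27.2 kcal/mol reaction energy at M06-2X/6-311+G(d,p)//B3LYP-D3(BJ)/def2-SVP in the gas phase, in electronic energy, between the separate, relaxed molecules of the two sides. After that stands a -24.2 kcal/mol reaction energy at M06-2X/def2-TZVP//B3LYP-D3(BJ)/def2-SVP in the gas phase, in electronic energy, between the separate, relaxed molecules of the two sides. The final level yields a -27.4 kcal/mol reaction energy at ωB97M-V/def2-TZVP//B3LYP-D3(BJ)/def2-SVP in the gas phase, in electronic energy, between the separate, relaxed molecules of the two sides.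

Back to the barrier, and to the distance of each level from the starting figure. From B3LYP-D3(BJ)/def2-SVP to B3LYP/6-31G(d)//B3LYP-D3(BJ)/def2-SVP the barrier, counted from the separated molecules, rises by 13.1 kcal/mol; both barriers are in electronic energy in the gas phase. As for the dispersion term, at B3LYP-D3(BJ)/def2-SVP, in electronic energy, the D3(BJ) dispersion term lowers the barrier, counted from the separated molecules, by 12.8 kcal/mol. Turning to the next level, from B3LYP-D3(BJ)/def2-SVP to M06-2X/6-311+G(d,p)//B3LYP-D3(BJ)/def2-SVP the barrier, counted from the separated molecules, rises by 3.4 kcal/mol; both barriers are in electronic energy in the gas phase. Then, from B3LYP-D3(BJ)/def2-SVP to M06-2X/def2-TZVP//B3LYP-D3(BJ)/def2-SVP the barrier, counted from the separated molecules, rises by 5.9 kcal/mol; both barriers are in electronic energy in the gas phase. Finally, from B3LYP-D3(BJ)/def2-SVP to ωB97M-V/def2-TZVP//B3LYP-D3(BJ)/def2-SVP the barrier, counted from the separated molecules, rises by 5.9 kcal/mol; both barriers are in electronic energy in the gas phase.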